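Start with the bonds in this reaction: `Fc1cccc([N:7]=[N+:2]=[N-:4])c1.CO/[CH:6]=[CH:9]/[N+](=O)[O-]>>CO[C@@H:6]1[N:7](c2cccc(F)c2)[N:2]=[N:4][C@H:9]1[N+](=O)[O-]`. Two new bonds form, N7-C6 and N4-C9, while C6-C9 and N7-N2 each drop to a single bond. The methoxy group stands on C6, the nitro group stands on C9, and the fluorophenyl group stands on N7. The product holds a ring of five atoms. As drawn, from left to right, this step is a 1,3-dipolar cycloaddition of an azide to an alkene.

You have one saddle point between these two ends. How high is it? That sounds like a plain question, yet it hides two others. Which kind of energy do you mean? And where do you start counting? Let us take them in turn, and first fix the convention: energies are given in electronic energy at ωB97M-V/def2-TZVP//B3LYP-D3(BJ)/def2-SVP in the gas phase and a barrier is counted from the separated molecules, unless something else is named.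

In the calculation the saddle point stands at a 19.6 kcal/mol barrier above the separated molecules, in electronic energy at ωB97M-V/def2-TZVP//B3LYP-D3(BJ)/def2-SVP in the gas phase. What comes beside that bare electronic number? Begin with the vibrations. Zero-point energy is the vibrational energy that a molecule keeps even in its lowest vibrational state. With this term included, you read a 20.1 kcal/mol barrier above the separated molecules, in electronic energy with zero-point energy at ωB97M-V/def2-TZVP//B3LYP-D3(BJ)/def2-SVP in the gas phase. Move on to enthalpy, and you have a 19.8 kcal/mol barrier above the separated molecules, in enthalpy at ωB97M-V/def2-TZVP//B3LYP-D3(BJ)/def2-SVP in the gas phase. Next comes free energy, where the computed value is a 32.7 kcal/mol barrier above the separated molecules, in free energy (harmonic, 1 atm) at ωB97M-V/def2-TZVP//B3LYP-D3(BJ)/def2-SVP in the gas phase. What if you treat the low modes after Grimme? Then you have a 34.1 kcal/mol barrier above the separated molecules, in free energy (low modes after Grimme, 1 atm) at ωB97M-V/def2-TZVP//B3LYP-D3(BJ)/def2-SVP in the gas phase. And the standard state? Taken at the other standard state, the two free energies are a 30.9 kcal/mol barrier above the separated molecules, in free energy (harmonic, 1 M) at ωB97M-V/def2-TZVP//B3LYP-D3(BJ)/def2-SVP in the gas phase and a 32.2 kcal/mol barrier above the separated molecules, in free energy (low modes after Grimme, 1 M) at ωB97M-V/def2-TZVP//B3LYP-D3(BJ)/def2-SVP in the gas phase.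

Now the second question: where does the count begin? Until now every count began at the separated molecules. The two partners also form a complex, and that minimum at the reactant end of the path is a second zero. Counted from there, you have a 25.9 kcal/mol barrier above the complex of the two partners, in electronic energy at ωB97M-V/def2-TZVP//B3LYP-D3(BJ)/def2-SVP in the gas phase. The same zero gives a 28.2 kcal/mol barrier above the complex of the two partners, in free energy (harmonic, 1 atm) at ωB97M-V/def2-TZVP//B3LYP-D3(BJ)/def2-SVP in the gas phase. How far apart do the two zeros lie? Counted from the complex of the two partners the barrier in electronic energy at B3LYP-D3(BJ)/def2-SVP in the gas phase is 8.5 kcal/mol higher than counted from the separated molecules. Keep basis-set superposition in mind: with a double-zeta basis, partners that sit close use each other's basis functions, so the complex and the saddle point both come out a few kcal/mol too low relative to the separated molecules.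

And where does the step lead? The step has a reaction energy that comes to -19.6 kcal/mol between the minima at the two ends of the path, in electronic energy at ωB97M-V/def2-TZVP//B3LYP-D3(BJ)/def2-SVP in the gas phase. The path shows a reaction energy that comes to -13.2 kcal/mol between the minima at the two ends of the path, in electronic energy at B3LYP-D3(BJ)/def2-SVP in the gas phase.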